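`CC(=O)OCc1cc[n:5][c:1]([N:4]=[N+:9]=[N-:7])c1`

Note to self, start at the ring: C1 of this pyridine carries the azide group and stands directly beside the ring nitrogen N5, and its other ring neighbour is a carbon bearing one hydrogen. An acetoxymethyl group sits on the ring carbon opposite N5, with one ring carbon between it and C1. The step as drawn: `CC(=O)OCc1cc[n:5][c:1]([N:4]=[N+:9]=[N-:7])c1>>CC(=O)OCc1cc[n:5]2[c:1](c1)[n:4][n:9][n:7]2`. The step drawn here, read from left to right, is an azide-tetrazole ring closure. The azide is a chain of three nitrogens: N4 is bonded to C1, N9 in the middle carries the formal plus charge, and N7 at the end carries the formal minus charge. N5 has two ring neighbours and no hydrogen. The step joins the end of the chain to the ring nitrogen: N5-N7 forms, the one bond drawn as new. C1-N4 gains double-bond character. The new ring has five members, four nitrogens and one carbon, and is fused to the six-membered ring. N5 now stands at the fusion, bonded to three atoms, and the product carries no formal charges.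

Geometries from B3LYP-D3(BJ)/def2-SVP; on them electronic energies in the gas phase, barriers from the reactant at its lowest located minimum. Between M06-2X/def2-TZVP and ωB97M-V/def2-TZVP this step's barrier moves by -3.4 kcal/mol: from 23.3 kcal/mol to 19.9 kcal/mol. In its class 430 steps are computed alike, median move -3.4 kcal/mol; eight of ten of those steps lie between -3.6 kcal/mol and -2.9 kcal/mol: this step lies inside that span. For a next step computed alike, put the ωB97M-V/def2-TZVP barrier at the M06-2X/def2-TZVP barrier plus the class's median, allowance 0.5 kcal/mol: eight of ten or more of the counted steps lay inside. This step itself: 23.3 kcal/mol at M06-2X/def2-TZVP against 19.9 kcal/mol at ωB97M-V/def2-TZVP, 3.4 kcal/mol apart; with the median added 19.9 kcal/mol, 0.0 kcal/mol apart: within the allowance. This step is itself among the 430 steps counted.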